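What does this diazo compound do with an alkene, and how high is the barrier?

Begin with the drawing: `COC(=O)[C:1](C#N)=[N+:8]=[N-:6].C=CC[CH:2]=[CH2:9]>>C=CC[C@H:2]1[C@@:1](C#N)(C(=O)OC)[N:8]=[N:6][CH2:9]1`. On the left sits the diazo compound. C1 is its carbon end, and it carries two groups, an ester group and a cyano group, so it bears no hydrogen. From C1 a double bond runs to N8, and a second double bond joins N8 to the terminal nitrogen N6. As drawn, N8 has a formal positive charge and N6 a formal negative one.

The other molecule has two carbon-carbon double bonds, kept apart by one methylene group. One of these double bonds reacts. C9 is its terminal methylene end. C2, the other end of that double bond, carries one hydrogen and the allyl chain. The second double bond stands untouched at the end of that chain on the right of the arrow.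

Now go to the product. C1 is bonded to C2, and N6 is bonded to C9. Going round, the ring runs C1, N8, N6, C9, C2 and back to C1, so the product has a five-membered ring. C1 keeps its ester group and its cyano group, and the allyl chain stays on C2, so all three groups stand on neighbouring ring carbons. C9 is a ring methylene beside N6. The ring keeps a nitrogen-nitrogen double bond.

The calculation finds a transition state for this step: there the reacting atoms form a ring of five atoms, and the ester's carbonyl group is s-cis to the reacting C1-N8 double bond. That leaves the height of the barrier.

Energies are electronic, at B3LYP-D3(BJ)/def2-SVP; the barrier is counted from the complex of the two partners; each number in a solvent rests on single points at the gas-phase geometries and is set against the gas phase; 0.5 kcal/mol or less counts as about the same. The calculation gives the step a barrier of 22.8 kcal/mol in the gas phase. The conductor-like model lowers the barrier by 0.1 kcal/mol in acetonitrile and lowers it by 0.1 kcal/mol in toluene: both count as about the same as in the gas phase. SMD lowers the barrier by 1.4 kcal/mol in acetonitrile and lowers it by 1.1 kcal/mol in toluene. The two continuum models part most for acetonitrile: SMD gives a barrier 1.3 kcal/mol lower than the conductor-like model. The charges are IAO charges. The labelled atoms are the diazo carbon C1, the nitrogens N8 and N6, and the alkene carbons C2 and C9: C1-C2 forms, N6-C9 forms, C1-N8 drops to a single bond and C2-C9 drops to a single bond. At the transition state the labelled atoms bear 0.26 e less charge, signs aside, than at the reactant end of the path. Of every 100 of the 7,221 steps computed alike whose labelled atoms bear over 0.10 e less charge, signs aside, at the transition state, acetonitrile in the conductor-like model lowers the barrier in 31, leaves it about the same in 37 and raises it in 32: this step is one of the 37 with about the same barrier; in SMD acetonitrile lowers this step's barrier.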